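The bonds to be made and broken are named by the atom labels of the reaction as drawn, `C[C:4](O)=[O:5].N[CH2:9][CH2:3][NH2:1]>>C[C:4](O)([OH:5])[CH2:9]N.[NH:1]=[CH2:3]`. This step is classed by the bonds that change in it: a carbon-carbon bond forms, a hydrogen-oxygen bond forms, a carbon-carbon bond breaks, a hydrogen-nitrogen bond breaks, a carbon-nitrogen single bond becomes a double bond and a carbon-oxygen double bond becomes a single bond; the other members are steps that start from two molecules, taken from a public data set and computed anew, that share this pattern. Of a structure only the changing bonds, and which of them have an atom in common, decide on membership; 10 non-hydrogen atoms is the largest member's size. The two partners are acetic acid and ethylenediamine, and neither carries a formal charge as drawn. In acetic acid the carboxyl carbon C4 bears a methyl group and a hydroxyl group and is double-bonded to O5. In ethylenediamine the methylene carbons C9 and C3 make up the two-carbon chain between the nitrogens: C9 bears an amino group and two hydrogens, C3 bears two hydrogens and N1, and N1 bears H1 and one further hydrogen. The chain is cut at C9-C3, which breaks. C9-C4 forms, joining the aminomethyl end of the diamine to the carboxyl carbon. N1-H1 breaks and H1-O5 forms, carrying H1 from the nitrogen to the carbonyl oxygen. C4-O5 drops to a single bond, and C3-N1 rises to a double bond. At the saddle point the reacting atoms C4, C9, C3, N1, H1 and O5 form a ring of six atoms. The step yields two molecules: in one, C4 now bears two hydroxyl groups beside its methyl and aminomethyl groups; the other is methanimine, made of the C3 and N1 end of the diamine. The geometries come from B3LYP-D3(BJ)/def2-SVP; the barriers, electronic energies in the gas phase, count from the separated molecules. Between B3LYP/def2-SVP and B3LYP-D3(BJ)/def2-SVP this step's barrier moves by -7.5 kcal/mol: from 86.6 kcal/mol to 79.1 kcal/mol. For that change the class's median is -7.1 kcal/mol over 98 steps computed alike; eight of ten lie between -8.4 kcal/mol and -5.4 kcal/mol; this step lies inside that span. The barrier at B3LYP-D3(BJ)/def2-SVP of a next step computed alike is estimated by its barrier at B3LYP/def2-SVP with the class's median added, give or take 1.7 kcal/mol: the sum lay that near in eight of ten or more of the steps counted. Left as it stands, this step's 86.6 kcal/mol at B3LYP/def2-SVP lies 7.5 kcal/mol from its barrier at B3LYP-D3(BJ)/def2-SVP; with the median added the sum reads 79.5 kcal/mol and misses by 0.4 kcal/mol: within the allowance. This step belongs to the 98 steps counted.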